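`[Pd:3]([Br:2])([C@@H:5](C(OC)=O)[CH2:6]c1nc(sc1)C(=O)Nc1cccc(n1)C#N)<-[P:1](C)(C(C)(C)C)C(C)(C)C`

My organic partner is an alkyl chain on palladium, held at C5. C5 also carries a methyl ester. Its neighbour C6 carries a thiazole ring, and an amide links that ring to a cyanopyridine with its nitrile. I write the step out: `[Pd:3]([Br:2])([C@@H:5](C(OC)=O)[CH2:6]c1nc(sc1)C(=O)Nc1cccc(n1)C#N)<-[P:1](C)(C(C)(C)C)C(C)(C)C>>[PdH:3]<-1(<-[P:1](C(C)(C)C)(C)C(C)(C)C)([Br:2])<-[CH:6](c2csc(n2)C(=O)Nc2nc(ccc2)C#N)=[CH:5]1C(OC)=O` I note where my numbers come from. Behind both energies and geometries stands a neural network potential, OrbMol v2. Then I name the event. What happens here is a beta-hydride elimination at palladium. What else sits on the metal? The ligands on Pd3 at the start include di-tert-butylmethylphosphine and bromide. Which bonds change? By the drawing, Pd3-H6 forms, and C6-H6 breaks; C6 joins Pd3 as part of the bound alkene. Now I ask what the drawing leaves open. Does the metal touch the chain anywhere beyond C5? It is not drawn, but at the start H6 and C6 are already held by Pd3, an agostic contact. What stands opposite what on Pd3? At the start C5 stands across Pd3 from P1, at the end the former H6 from Br2, and no rearranged form was computed. Which way do the ester and the thiazole point on the alkene? The bound alkene ends with its two groups on opposite sides of the double bond. I follow the migrating hydrogen through the three points. How far has it travelled by the saddle point? Before the step C6-H6 is 1.21 Å, at the transition state 1.67 Å. At the transition state Pd3-H6 is 1.56 Å, after the step 1.53 Å. The angle C6-H6-Pd3 moves from 88° at the transition state to 69° after the step. Next I walk along the carbon frame. Pd3-C6 is 2.29 Å before the step and 2.24 Å in the transition structure. Pd3-C5 runs from 2.05 Å through 2.15 Å in the transition structure to 2.30 Å. C5-C6 runs from 1.48 Å before the step to 1.41 Å at the transition state and to 1.36 Å after the step. Then I check the two ligands. Pd3-Br2 runs from 2.44 Å before the step to 2.49 Å at the saddle and to 2.55 Å after the step. At the saddle point Pd3-P1 is 2.31 Å; it is 2.36 Å before the step and 2.26 Å after the step. Before I read any energy, I note one correction. OrbMol v2 imitates ωB97M-V/def2-TZVPD; a small network taught at that level on like steps corrected its electronic energies. I set my reference next. The zero is the first minimum, in gas-phase electronic energy. The path crosses a saddle point 2.7 kcal/mol above the start. The barrier rests on a single initial conformer. Where does the path end? Counted from the start, the final form is 1.8 kcal/mol lower. Can I trust a barrier of this size? In one direction, forward or back, the barrier lies near the method's error. What does my energy count leave out? Zero-point energy is not part of the electronic energies, and a hydrogen moves in this step. What frame holds all of this? This is one step of the cycle, from a complex treated as formed.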